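Let us look at what stands on the board, `[OH+]=C([C:4](Cl)=[CH2:7])[C:2](Cl)=[CH2:8]`. The central carbon is double-bonded to a positively charged oxygen that carries a hydrogen, and it holds two arms. One arm is C4, with a chlorine, double-bonded to the methylene C7; the other is C2, with a chlorine, double-bonded to the methylene C8. The drawn product is `OC1=[C:2](Cl)[CH2:8][CH2:7][C+:4]1Cl`, with a five-membered ring.

The step drawn here, read from left to right, is a Nazarov cyclisation.

What must change? C7-C8 forms, joining the two methylene ends. C7-C4 drops to a single bond, C2-C8 drops to a single bond, and the bond between the central carbon and C2 rises to a double bond. In the product the positive charge is drawn on C4, beside its chlorine, and the oxygen is a neutral hydroxyl group. Does charge gather on the methylene ends as they meet? How close do they stand at the saddle point, and how much of the new bond exists there?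

Charges are IAO charges and bond orders are Wiberg bond orders in the IAO basis, at B3LYP-D3(BJ)/def2-SVP. For the first methylene end we read a charge of -0.18 e on C7 at the reactant end of the path and a charge of -0.18 e on C7 at the transition state. For the second we read a charge of -0.16 e on C8 at the reactant end of the path and a charge of -0.18 e on C8 at the transition state.

Turning to the geometry, the optimised structure has a C7-C8 distance of 2.29 Å, and the finished ring has a C7-C8 distance of 1.54 Å at the product end of the path. In the bonding of the saddle point we find C7-C8 with a bond order of 0.35 at the transition state. On the old double bonds we find C7-C4 with a bond order of 1.44 and C2-C8 with a bond order of 1.44. C7-C8 has made 33% of its change in bond order.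

Where does that place the saddle point between reactant and product? The saddle point is early. Does anything interrupt the path on its way to the ring? The path runs in one stage.

Now we can ask how high the climb is and where the step ends. Energies are given in free energy (harmonic, 1 atm) at ωB97M-V/def2-TZVP//B3LYP-D3(BJ)/def2-SVP in the gas phase, unless something else is named, and a barrier is counted from the minimum at the reactant end of the path. The climb comes out as a 13.4 kcal/mol barrier in free energy (harmonic, 1 atm) above the minimum at the reactant end of the path at ωB97M-V/def2-TZVP//B3LYP-D3(BJ)/def2-SVP in the gas phase. At the close of the step the calculation has a reaction energy of -23.0 kcal/mol in free energy (harmonic, 1 atm) between the minima at the two ends of the path at ωB97M-V/def2-TZVP//B3LYP-D3(BJ)/def2-SVP in the gas phase.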